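A student asks: when this nitrile sulfide meets this vinyl ether, which end of the dipole bonds to which alkene carbon, and how high is the barrier each way?

Let us take it slowly and begin with the drawings. The dipole `Cc1cccc([C:9]#[N+:5][S-:1])c1` is a chain of three atoms: C9, N5 and S1. C9 carries an aromatic ring with a methyl group on it, N5 bears a formal positive charge, and S1 bears a formal negative charge. The alkene `CO[CH:8]=[CH2:2]` offers two carbons. C8 carries the methoxy group, and C2 is a bare methylene end. Each end of the dipole must find one of these carbons, and each product is drawn as a ring of five atoms.

That gives a fork with two branches. On the path named substituted carbon at carbon, C9-C8 forms and S1-C2 forms, and the product is `CO[C@@H:8]1[CH2:2][S:1][N:5]=[C:9]1c1cccc(C)c1`. On the path named substituted carbon at sulfur, C9-C2 forms and S1-C8 forms, and the product is `CO[C@H:8]1[CH2:2][C:9](c2cccc(C)c2)=[N:5][S:1]1`. In each case C8-C2 drops to a single bond. C9-N5 is drawn triple in the dipole and double in the product.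

What might one say before any energy is known? The forecaster reasoned that the controlling interaction should be between the filled alkene orbital and the empty dipole orbital. It expected the filled orbital to lean toward C2 because the oxygen lone pair would push density to the far end of the double bond. It expected the empty orbital to have its largest coefficient on C9. The forecaster reasoned that matching the large coefficients would pair C9 with C2 and S1 with C8. It thought that the aryl group and the methoxy group would stand in each other's way if C9 met C8. The forecaster expected that the substituted carbon at sulfur path would have the lower barrier, and it guessed a size for the gap between the two barriers.

Unless something else is named, an energy here is an electronic energy at ωB97M-V/def2-TZVP on geometries from B3LYP-D3(BJ)/def2-SVP in the gas phase, and a barrier is counted from the separated molecules. On the order of the two paths, the blind forecast that the substituted carbon at sulfur path would have the lower barrier holds: the barrier in electronic energy above the separated molecules at ωB97M-V/def2-TZVP//B3LYP-D3(BJ)/def2-SVP in the gas phase on the substituted carbon at sulfur path, 9.4 kcal/mol, is lower than that on the substituted carbon at carbon path, 13.6 kcal/mol. The blind forecast of 3.0 kcal/mol for the gap by which the substituted carbon at sulfur path would lie below the other, both barriers taken in electronic energy above the separated molecules at ωB97M-V/def2-TZVP//B3LYP-D3(BJ)/def2-SVP in the gas phase, came out 1.2 kcal/mol too small, which counts as a hit.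

Stated as a gap between the paths, the barrier in electronic energy above the separated molecules at ωB97M-V/def2-TZVP//B3LYP-D3(BJ)/def2-SVP in the gas phase of the substituted carbon at carbon path lies 4.2 kcal/mol above that of the substituted carbon at sulfur path. The substituted carbon at sulfur path is favoured over the substituted carbon at carbon path, of the paths computed. The method used for the geometries gives its own pair of barriers, and there the barrier in electronic energy above the separated molecules at B3LYP-D3(BJ)/def2-SVP in the gas phase on the substituted carbon at sulfur path, 4.0 kcal/mol, is lower than that on the substituted carbon at carbon path, 8.4 kcal/mol. For the products, the reaction energy in electronic energy between the separate, relaxed molecules of the two sides at ωB97M-V/def2-TZVP//B3LYP-D3(BJ)/def2-SVP in the gas phase on the substituted carbon at carbon path, -46.8 kcal/mol, is higher than that on the substituted carbon at sulfur path, -50.0 kcal/mol.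

Now look at the transition states themselves. By bond order is meant the Wiberg bond order in the IAO basis, by charge the IAO charge, at B3LYP-D3(BJ)/def2-SVP. The transition state is early in both paths. How far have the two new bonds come on each path? The mean share of their change in bond order that the two forming bonds have made at the transition state of the substituted carbon at carbon path, 32%, is larger than that at the transition state of the substituted carbon at sulfur path, 24%. And how evenly do they share that progress? The synchronicity at the transition state of the substituted carbon at sulfur path, 0.76, is smaller than that at the transition state of the substituted carbon at carbon path, 0.95.

The charges come next, atom by atom. On C9, the charge on C9 at the transition state of the substituted carbon at sulfur path, 0.12 e, is more positive than that at the transition state of the substituted carbon at carbon path, 0.09 e. The alkene carbons C2 and C8 carry a charge of -0.37 e on C2 at the transition state of the substituted carbon at sulfur path and a charge of 0.09 e on C8. Those of the rival path, C2 and C8 in the same order, carry a charge of -0.34 e on C2 at the transition state of the substituted carbon at carbon path and a charge of 0.04 e on C8.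

The remaining atom is S1. The charge on S1 at the transition state of the substituted carbon at carbon path, 0.04 e, is more positive than that at the transition state of the substituted carbon at sulfur path, -0.07 e. Does the charge on S1 at the transition state go along with the barrier?

In this pair the lower barrier in electronic energy above the separated molecules at ωB97M-V/def2-TZVP//B3LYP-D3(BJ)/def2-SVP in the gas phase goes with the more negative charge on S1 at the transition state.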